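A: Start with the molecule as drawn, `C[CH:1]1[C:6](=[O:9])[NH:5]1`. It is a three-membered ring of C1, N5 and C6. C1 bears a methyl group and a hydrogen, N5 bears a hydrogen, and C6 carries the carbonyl oxygen O9, which lies outside the ring.

B: And the products?

A: `[O+:9]#[C-:6]` and `[H]/[N:5]=[CH:1]\C`. C6 leaves with O9. For that, C1-C6 breaks and N5-C6 breaks. What remains is C1 and N5, still joined to each other, with the methyl group on C1 and the hydrogen on N5.

B: So two ring bonds are cut, both at C6. What of the other two?

A: C1-N5 rises to a double bond. C6-O9 is drawn double in the ring compound and triple in the small fragment.

B: And the saddle point itself?

A: There C1, N5 and C6 form the ring of reacting atoms, and C6-O9 is the changing bond outside it.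

B: Where do the geometries come from?

A: The saddle point and the minima on both sides of it were optimised at B3LYP-D3(BJ)/def2-SVP. Every other level is a single point on those structures.

B: Then two things are open. How high is the barrier for pushing C6 and O9 out of the ring? And how far does that number differ between the levels?

A: A convention before any energy: the level is B3LYP-D3(BJ)/def2-SVP in the gas phase and the energies are given in electronic energy, unless something else is named; a barrier is counted from the minimum at the reactant end of the path.

B: Good. The barriers, then.

A: For this extrusion, keeping the structures of the saddle point and of the minima on both sides as B3LYP-D3(BJ)/def2-SVP gave them, the barrier in electronic energy above the minimum at the reactant end of the path in the gas phase is 38.0 kcal/mol at B3LYP-D3(BJ)/def2-SVP, 38.3 kcal/mol at B3LYP/def2-SVP and 38.7 kcal/mol at M06-2X/def2-TZVP.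

B: And the reaction energies?

A: The geometry's own level yields a reaction energy of -6.8 kcal/mol in electronic energy between the minima at the two ends of the path at B3LYP-D3(BJ)/def2-SVP in the gas phase. The second level has a reaction energy of -7.3 kcal/mol in electronic energy between the minima at the two ends of the path at B3LYP/def2-SVP//B3LYP-D3(BJ)/def2-SVP in the gas phase. The third level comes to a reaction energy of -11.2 kcal/mol in electronic energy between the minima at the two ends of the path at M06-2X/def2-TZVP//B3LYP-D3(BJ)/def2-SVP in the gas phase.

B: Now the barrier shifts, in the same order of levels.

A: Set against B3LYP-D3(BJ)/def2-SVP, B3LYP/def2-SVP//B3LYP-D3(BJ)/def2-SVP moves the barrier, counted from the minimum at the reactant end of the path, by 0.3 kcal/mol, which counts as about the same, both in electronic energy in the gas phase.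

B: And the remaining level?

A: Set against B3LYP-D3(BJ)/def2-SVP, M06-2X/def2-TZVP//B3LYP-D3(BJ)/def2-SVP moves the barrier, counted from the minimum at the reactant end of the path, by 0.7 kcal/mol, which counts as about the same, both in electronic energy in the gas phase.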